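Read the drawing before anything else: `c1ccc([C:9]#[N+:5][CH2-:6])cc1.C/[CH:8]=[CH:1]\CC#N>>C[C@H:8]1[C:9](c2ccccc2)=[N:5][CH2:6][C@H:1]1CC#N`. The alkene `C/[CH:8]=[CH:1]\CC#N` has two carbons that take part: C8 bears a methyl group and C1 bears a cyanomethyl group, whose cyano carbon stands one methylene away from C1. The other partner, `[CH2-:6][N+:5]#[C:9]c1ccccc1`, offers a methylene end at C6 and a phenyl-bearing carbon at C9, with N5 between them. C9-C8 forms on one side and C6-C1 on the other. The product `C[C@H]1C(c2ccccc2)=NC[C@H]1CC#N` holds a five-membered ring.

The second member differs in one place. Its alkene is `C/[CH:8]=[CH:1]\C(F)(F)F`, with a trifluoromethyl group on C1 in place of the cyanomethyl group. The change sits directly on an atom that takes up a new bond, and the methyl group on C8 and the whole of the other partner stay as they are.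

What should such a change do to the barrier? The forecaster reasoned that the barrier would fall as the alkene became a better acceptor of electron density. It expected the cyano group to pull only through the methylene, with its effect damped on the way to C1. It reasoned that the three fluorines would pull much harder through the carbon bonded to C1. The forecaster expected the trifluoromethyl member to have the lower barrier, and it reasoned that some pull of the cyano group through the methylene would keep the gap from opening wide.

Unless something else is named, an energy here is an electronic energy at ωB97M-V/def2-TZVP on geometries from B3LYP-D3(BJ)/def2-SVP in the gas phase and a barrier is counted from the separated molecules. Concerning the order of the two members, the blind forecast that the trifluoromethyl member would have the lower barrier holds: the barrier in electronic energy above the separated molecules at ωB97M-V/def2-TZVP//B3LYP-D3(BJ)/def2-SVP in the gas phase for the cyanomethyl member, 5.4 kcal/mol, is higher than that for the trifluoromethyl member, 2.2 kcal/mol. The blind forecast of 2.0 kcal/mol for the gap by which the trifluoromethyl member would lie below the other, both barriers taken in electronic energy above the separated molecules at ωB97M-V/def2-TZVP//B3LYP-D3(BJ)/def2-SVP in the gas phase, came out 1.2 kcal/mol too small, which counts as a hit. In the calculation, the barrier in electronic energy above the separated molecules at ωB97M-V/def2-TZVP//B3LYP-D3(BJ)/def2-SVP in the gas phase of the cyanomethyl member lies 3.2 kcal/mol above that of the trifluoromethyl member.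

How far has each bond come at the transition state? By bond order is meant the Wiberg bond order in the IAO basis, by charge the IAO charge, at B3LYP-D3(BJ)/def2-SVP. The transition state is early in both members. For C6-C1, C9-C8 and the methylene carbon C6, the two members are about the same in the share of its change in bond order that C9-C8 has made, the share of its change in bond order that C6-C1 has made and the charge on C6, all at the transition state. C9-C8 and C6-C1 are about equally far along at the transition state of the cyanomethyl member.

What differs between the two transition states, then? The alkene carbons are the place to look. C1 carries the changed group, and in the calculation the charge on C1 at the transition state of the cyanomethyl member, -0.20 e, is more positive than that at the transition state of the trifluoromethyl member, -0.27 e. At C8, the neighbour that bears the methyl group, the charge on C8 at the transition state of the trifluoromethyl member, -0.10 e, is more positive than that at the transition state of the cyanomethyl member, -0.13 e. On the other partner, the phenyl-bearing carbon carries 0.06 e on C9 at the transition state of the cyanomethyl member, beside 0.04 e on C9 at the transition state of the trifluoromethyl member.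

Where does each step end? The cyanomethyl member comes to a reaction energy of -78.9 kcal/mol in electronic energy between the separate, relaxed molecules of the two sides at ωB97M-V/def2-TZVP//B3LYP-D3(BJ)/def2-SVP in the gas phase for the cyanomethyl member. The trifluoromethyl member comes to a reaction energy of -79.9 kcal/mol in electronic energy between the separate, relaxed molecules of the two sides at ωB97M-V/def2-TZVP//B3LYP-D3(BJ)/def2-SVP in the gas phase for the trifluoromethyl member.

One more look at the barriers remains. Finally, the barrier in electronic energy above the separated molecules at B3LYP-D3(BJ)/def2-SVP in the gas phase for the trifluoromethyl member, -1.6 kcal/mol, is lower than that for the cyanomethyl member, 1.9 kcal/mol.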